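Let us put the step on the board: `O=C1CC[N+:9](=[CH2:1])[N-:7]1.COC[C:5](C)=[CH2:6]>>COC[C@@:5]1(C)[N:7]2C(=O)CC[N:9]2[CH2:1][CH2:6]1`.

On seeing these structures the forecaster thought that the exocyclic methylene carbon C1 would be the positive end of a dipole and that the nitrogen N7 would be its negative end. The step drawn here, read from left to right, is a 1,3-dipolar cycloaddition of an azomethine imine to an alkene. Partner A is `[CH2:1]=[N+:9]1CCC(=O)[N-:7]1`, which bears C1, N7 and N9, and partner B is `[CH2:6]=[C:5](C)COC`, which bears C5 and C6.

Let us read the drawing slowly. One reactant has a five-membered ring made of two nitrogens, two methylene carbons and a carbonyl carbon. The carbonyl carbon is bonded to N7, which bears the formal minus charge, while N9 bears the formal plus charge and the double bond to C1. In the alkene, C5 carries a methyl group and a methoxymethyl group, and C6 is a bare methylene end. C1-C6 forms and N7-C5 forms. C1-N9 drops to a single bond, and C6-C5 drops to a single bond. The product is a bicycle of two five-membered rings that share the two nitrogens.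

Now we follow the forecaster's reasoning to its end. The forecaster judged the alkene neutral to mildly electron-rich. It reasoned that the unsubstituted carbon C6 would be the nucleophilic end of the alkene. The forecaster concluded that C1-C6 should be the shorter forming bond at the transition state. It reasoned that N7-C5 would stay longer because C5 was becoming a quaternary centre and the carbonyl was stabilising N7. The forecaster guessed one figure for each of these two lengths.

For the barrier, the forecaster argued that the double substitution on C5 would add cost. It expected the dipole to lose some of its conjugation. The forecaster inferred one figure for the barrier from these costs. The forecaster pictured both forming bonds as long at the transition state. It expected a strongly exothermic step, with two new sigma bonds replacing one pi bond and the delocalized dipole. The forecaster concluded that the transition state should lie early.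

We turn to the calculation and begin with the geometry. The optimised transition state has C1-C6 at 2.09 Å at the transition state. The forecast of 2.20 Å for C1-C6 is 0.11 Å longer than the calculated value and counts as a hit. At the nitrogen end of the dipole, the same structure has N7-C5 at 2.40 Å. The forecast of 2.55 Å for N7-C5 is 0.15 Å longer than the calculated value and counts as a hit. The product has C1-C6 at 1.54 Å at the product end of the path and N7-C5 at 1.46 Å.

Now we ask how far the bonds have come. By bond order is meant the Wiberg bond order in the IAO basis, at B3LYP-D3(BJ)/def2-SVP. The saddle point shows C1-C6 with a bond order of 0.44 at the transition state and N7-C5 with a bond order of 0.22. In the same structure we find C1-N9 with a bond order of 1.35 and C6-C5 with a bond order of 1.49. C1-C6 stands at 43% of its change in bond order, and N7-C5 stands at 23% of its change in bond order. On average the two forming bonds stand at 33% of their change in bond order, and the calculation reports a synchronicity of 0.69 at the transition state. Along the path the bonds change in one stage. On the position of the saddle point along the path, the blind forecast that the transition state would be early holds: the transition state is early.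

We need energies from here on. Unless something else is named, an energy here is an enthalpy at ωB97M-V/def2-TZVP on geometries from B3LYP-D3(BJ)/def2-SVP in the gas phase and a barrier is counted from the separated molecules. The transition state computed for this step is the endo one. Both partners pay to reach the shapes they have at the saddle point. The electronic distortion energy of partner A at B3LYP-D3(BJ)/def2-SVP in the gas phase, 14.2 kcal/mol, is larger than that of partner B, 9.7 kcal/mol. Set against that stands an electronic interaction energy of -23.8 kcal/mol between the two distorted partners at the transition state at B3LYP-D3(BJ)/def2-SVP in the gas phase. Which pairing of frontier orbitals lies closer? The gap from the HOMO of partner A to the LUMO of partner B at B3LYP-D3(BJ)/def2-SVP, 6.8 eV, is larger than the gap from the HOMO of partner B to the LUMO of partner A at B3LYP-D3(BJ)/def2-SVP, 5.0 eV. Across the whole step we find a reaction energy of -45.4 kcal/mol between the separate, relaxed molecules of the two sides, in enthalpy at ωB97M-V/def2-TZVP//B3LYP-D3(BJ)/def2-SVP in the gas phase.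

How high is the climb? Keeping the structures of the saddle point and of the minima on both sides as B3LYP-D3(BJ)/def2-SVP gave them, the barrier in enthalpy above the separated molecules in the gas phase is 5.2 kcal/mol at M06-2X/6-311+G(d,p), 3.3 kcal/mol at M06-2X/6-31G(d), 8.4 kcal/mol at M06-2X/def2-TZVP and 7.3 kcal/mol at ωB97M-V/def2-TZVP. The blind forecast of 15.0 kcal/mol for the barrier in enthalpy above the separated molecules at ωB97M-V/def2-TZVP//B3LYP-D3(BJ)/def2-SVP in the gas phase lies 7.7 kcal/mol over the calculated value.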